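`C/[N+:2]([CH2-:3])=[CH:1]\C#N.C[CH:6]=[CH2:5]>>C[N:2]1[CH2:3][C@@H:6](C)[CH2:5][C@@H:1]1C#N`

`C/[N+:2]([CH2-:3])=[CH:1]\C#N.CO[CH:6]=[CH2:5]>>CO[C@@H:6]1[CH2:3][N:2](C)[C@@H:1](C#N)[CH2:5]1`

The pair shown is made of two reactions of a single class: from left to right as drawn, a 1,3-dipolar cycloaddition of an azomethine ylide to an alkene each time.

Common to both reactions is the azomethine ylide `[CH2-:3]/[N+:2](C)=[CH:1]/C#N` on the left-hand side, in which N2 stands between the methylene end C3 and the carbon C1, and C1 carries the cyano group; N2 bears a positive formal charge and C3 a negative one. Its partner on the left-hand side is an alkene with a methylene end C5 and a substituted end C6: `[CH2:5]=[CH:6]C` in the methyl member and `[CH2:5]=[CH:6]OC` in the methoxy member. The right-hand side of each reaction is one molecule, a five-membered ring with one nitrogen in it: `C[C@H:6]1[CH2:5][C@H:1](C#N)[N:2](C)[CH2:3]1` in the methyl member and `CO[C@H:6]1[CH2:5][C@H:1](C#N)[N:2](C)[CH2:3]1` in the methoxy member. In both members the right-hand side has two bonds that the left-hand side lacks, C1-C5 and C3-C6. C5-C6 drops to a single bond, the double bond from nitrogen to the cyano-bearing carbon is a single bond as well, and both formal charges are gone. The one group changed from member to member is the substituent on C6: a methyl group in the methyl member, and in the methoxy member a methoxy group attached through its oxygen. On each side it sits directly on C6, an atom whose bonds change: an alkene carbon on the left-hand side, a ring carbon bonded to C3 on the right-hand side.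

Which member has the lower, that is the more negative, reaction energy is said only for differences above 1.0 kcal/mol; both reaction energies are defined alike: the difference between the separate, relaxed molecules of the two sides, with the left-hand side subtracted; the level B3LYP-D3(BJ)/def2-SVP and the gas phase are common to the four reaction energies; reactants and products keep the structures optimised at B3LYP-D3(BJ)/def2-SVP, where their harmonic frequencies are computed as well; in the free energies the temperature is 298.15 K and each molecule is an ideal gas at 1 atm; both reactions join two molecules into one; the entropy lost with the free motion of two molecules enters only the free energy, with a plus sign.

In electronic energy the reaction energy of the methyl member is -56.7 kcal/mol and that of the methoxy member -53.0 kcal/mol: the methyl member is lower in reaction energy by 3.7 kcal/mol.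

The methyl member has a reaction energy of -39.3 kcal/mol in free energy, the methoxy member one of -35.5 kcal/mol; the two differ by 3.8 kcal/mol, with the methyl member the lower.

The methoxy member's reaction energy less the methyl member's equals the energy of an exchange on paper, in which the methoxy member's reaction runs forwards and the methyl member's backwards.

The shifts from electronic energy to free energy are +17.4 kcal/mol (the methyl member) and +17.5 kcal/mol (the methoxy member); with its sign, the difference is +3.7 kcal/mol before and +3.8 kcal/mol after the change, 0.1 kcal/mol apart.

In this class, where 381 pairs of 354 reactions are counted, one reaction energy shifts by 18.6 kcal/mol and a pair's difference by 0.5 kcal/mol (median sizes); in eight pairs out of ten the difference changes by 1.0 kcal/mol at most; a lower member can be named in electronic energy in 298 pairs: in free energy the same member is lower in 278, the other in none, and the call is too close in 20; that count includes this pair.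

Given a further pair from this class, no correction is applied: the difference in electronic energy is taken over in free energy, and eight times out of ten that misses by 1.0 kcal/mol or less; of the 298 ranked pairs the ranking survives in 278; the 0.5 kcal/mol of a difference compares with 18.6 kcal/mol for a reaction energy on its own: at least double; what is measured is the change of the kind of energy, not the error of the harmonic treatment.

In this pair the difference changes by 0.1 kcal/mol, within the rule's 1.0 kcal/mol; the ranking is the same both times: the methyl member lies lower in electronic energy and in free energy.

How often such an estimate holds was counted on some computed cases of the class; for further cases it may hold less often.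

With the geometries unchanged, a better level, ωB97M-V/def2-TZVP, gives electronic reaction energies of -64.1 kcal/mol for the methyl member and -61.3 kcal/mol for the methoxy member.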